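`COC[N:6]=[N+:1]=[N-:3].Fc1cccc([C:4]#[CH:9])c1>>COC[n:6]1[n:1][n:3][c:4](-c2cccc(F)c2)[cH:9]1`

`COC[N:6]=[N+:1]=[N-:3].c1coc([C:4]#[CH:9])n1>>COC[n:6]1[n:1][n:3][c:4](-c2ncco2)[cH:9]1`

The two reactions drawn here belong to one class: read from left to right, each is a 1,3-dipolar cycloaddition of an azide to an alkyne.

What stays the same in both reactions is the azide, methoxymethyl azide, whose chain of three nitrogen atoms runs from N6, bonded to the methylene carbon of the methoxymethyl group, through the central N1 to the terminal N3. The alkyne unit is also common to both: a terminal carbon-carbon triple bond, C4-C9, in which C9 carries a hydrogen atom and C4 carries the substituent. In the 3-fluorophenyl member and the oxazol-2-yl member alike, two bonds form, N6-C9 and N3-C4, and no bond breaks. Every atom of the two reactants remains in the product. The atoms N6, N1, N3, C4 and C9 close into a five-membered ring, a triazole.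

The one group that is changed is the group on C4, which sits directly on an atom that takes up a new bond. In the 3-fluorophenyl member this group is a benzene ring, joined to C4 through a ring carbon and bearing a fluorine atom meta to that carbon. In the oxazol-2-yl member it is a five-membered oxazole ring, joined to C4 through the carbon that lies between the ring oxygen and the ring nitrogen. Each product is a triazole with the methoxymethyl group on N6, a hydrogen atom on C9 and the member's own ring on C4.

The barriers are given in electronic energy, in the gas phase; a barrier means, for both members, the height above the separated molecules; one set of geometries, from B3LYP-D3(BJ)/def2-SVP, serves both levels; which barrier is the lower is said only for gaps over 1.0 kcal/mol.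

The 3-fluorophenyl member's barrier stands at 20.7 kcal/mol and the oxazol-2-yl member's at 19.0 kcal/mol at B3LYP/def2-SVP; between the two lies a gap of 1.7 kcal/mol, the oxazol-2-yl member being the lower.

At B3LYP-D3(BJ)/def2-SVP the calculation gives 14.4 kcal/mol for the 3-fluorophenyl member and 13.2 kcal/mol for the oxazol-2-yl member; between the two lies a gap of 1.2 kcal/mol, the oxazol-2-yl member being the lower.

Going from B3LYP/def2-SVP to B3LYP-D3(BJ)/def2-SVP, the barrier of the 3-fluorophenyl member moves by -6.3 kcal/mol, that of the oxazol-2-yl member by -5.8 kcal/mol: the gap (the oxazol-2-yl member's barrier less the 3-fluorophenyl member's) goes from -1.7 kcal/mol to -1.2 kcal/mol and so moves by 0.5 kcal/mol.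

With 420 pairs of 327 reactions of this class counted, by size, the median move is 6.4 kcal/mol for a barrier and 0.6 kcal/mol for a gap, and eight gaps of ten move by 1.4 kcal/mol or less; the order that is called at B3LYP/def2-SVP, in 213 pairs, stands at B3LYP-D3(BJ)/def2-SVP in 163, is turned round in 7 and is too close to call in 43; this pair is one of those counted.

If a further pair of this class is in question, the estimate of the gap at B3LYP-D3(BJ)/def2-SVP is the gap at B3LYP/def2-SVP, to within 1.4 kcal/mol in eight cases of ten; the barriers themselves move at least twice as far: 6.4 kcal/mol in the median against 0.6 kcal/mol; what is counted is what the change of level does to a pair's gap, not the error of either level.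

The gap of this pair moves by 0.5 kcal/mol, which lies within the 1.4 kcal/mol that covers eight cases of ten; the order of the two holds, with the oxazol-2-yl member the lower at B3LYP/def2-SVP as at B3LYP-D3(BJ)/def2-SVP.

How often such an estimate holds was counted on some computed cases of the class; for further cases it may hold less often.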